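The reaction as drawn is `C[C:2]1=[CH:7][CH2:10][CH2:6][CH:13]=[C:12]1c1cccnc1.Cl[C:5]#[CH:1]>>C[c:2]1[cH:7][cH:10][cH:6][cH:13][c:12]1-c1cccnc1.Cl[CH:5]=[CH2:1]`. As drawn, from left to right, this step is a transfer of two hydrogens from a cyclohexadiene to an alkyne, drawn as one step. Two bonds have to be made, H10-C1 and H6-C5, and two have to be broken, H10-C10 and C6-H6. The molecule that gives up these hydrogens is a six-membered carbocycle. Going round it, C2 carries a methyl group and is double-bonded to C7; C7 bears one hydrogen and is joined to C10; C10 and C6 are neighbouring methylene carbons, the sole saturated ring atoms, with H10 on C10 and H6 on C6; C6 is joined to C13, which bears one hydrogen and is double-bonded to C12; C12 carries a pyridine ring, attached through the ring carbon one atom removed from the nitrogen. The single bond C12-C2 closes the ring and links its two double bonds, C2-C7 and C13-C12. The partner is chloroethyne, whose triple bond C1-C5 has chlorine on C5 and one hydrogen on C1. The two departing hydrogens stand on adjacent carbons, and the two carbons receiving them are the ends of the triple bond. New in the products are a benzene ring, in which C10 and C6 each bear one hydrogen, and the double bond C1-C5 of chloroethene, with chlorine and the former H6 on C5 and two hydrogens, one of them H10, on C1. Geometries from B3LYP-D3(BJ)/def2-SVP; on them electronic energies in the gas phase, barriers from the separated molecules. This step's barrier is 27.8 kcal/mol at B3LYP/def2-SVP and 22.5 kcal/mol at B3LYP-D3(BJ)/def2-SVP: it moves by -5.3 kcal/mol. The median move among 46 steps of its class computed alike is -5.3 kcal/mol; eight of ten of those steps lie between -6.9 kcal/mol and -4.4 kcal/mol: this step lies inside that span. The class's median added to the barrier at B3LYP/def2-SVP estimates the barrier at B3LYP-D3(BJ)/def2-SVP for a next step computed alike, 1.6 kcal/mol being the allowance: of the steps counted, eight of ten or more bear that out. Before anything is added, this step's two barriers stand 5.3 kcal/mol apart; once the median is added the distance is 0.0 kcal/mol (the sum: 22.5 kcal/mol): within the allowance. The 46 steps counted include this step. On the same geometries the more reliable ωB97M-V/def2-TZVP gives this step a barrier of 33.3 kcal/mol.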